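Let us start at the reactant end of the path, with the whole change written on the board: `C=C[CH:4]([N:6]=[C:9]=O)[C:1](C)=O>>C=C/[CH:4]=[N:6]\[C:9](=O)[C:1](C)=O`. This is one molecule going to one molecule, so we can read everything off the two drawings. On the left, C4 carries a hydrogen and three groups: a vinyl group, the acetyl group through its carbonyl carbon C1, and the isocyanate group through N6. N6 is double-bonded to C9, and C9 holds its oxygen by a double bond.

Now we read across to the right. C1 is bonded to C9 and is gone from C4, so the acetyl group has moved. N6 has C4 and C9 as neighbours in both drawings, so the acetyl group crosses from one neighbour of N6 to the other. C1-C4 breaks and C9-C1 forms. That is one bond formed and one broken. C4-N6 rises to a double bond, and C9-N6 drops to a single bond. The vinyl group stays on C4, C1 keeps its methyl group and its oxygen, and C9 keeps its oxygen. In the drawn product, then, C9 and C1 are two neighbouring carbonyl carbons. The reacting atoms are C1, C4, N6 and C9, and at the transition state they form a ring of four atoms.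

We need our conventions for the walk along the path. What follows is electronic energy at B3LYP-D3(BJ)/def2-SVP in the gas phase wherever nothing else is named, with each barrier counted from the minimum at the reactant end of the path. The bond orders are of Wiberg's kind, in the IAO basis and the charges are IAO charges.

Our eyes stay on C1 and its two partners, C4 and C9: at 25% of the stretch of the path in which the bonds change the electronic energy at B3LYP-D3(BJ)/def2-SVP in the gas phase is 54.4 kcal/mol above the minimum at the reactant end of the path, with C9-C1 at 2.28 Å (bond order 0.08), C1-C4 at 2.02 Å (0.56).

Where does the transition state lie? The transition state lies at 41% of the stretch of the path in which the bonds change. Judged by how far the bond changes have come, the transition state is central. The path has a single stage.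

How high is that transition state? The climb comes out as a 73.0 kcal/mol barrier in electronic energy above the minimum at the reactant end of the path at B3LYP-D3(BJ)/def2-SVP in the gas phase. Beside it, the calculation gives an 80.7 kcal/mol barrier in electronic energy above the minimum at the reactant end of the path at ωB97M-V/def2-TZVP//B3LYP-D3(BJ)/def2-SVP in the gas phase.

Now we go back to C1, with C9 on one side and C4 on the other: at 98% of the stretch of the path in which the bonds change the electronic energy at B3LYP-D3(BJ)/def2-SVP in the gas phase is 34.4 kcal/mol above the minimum at the reactant end of the path, with C9-C1 at 1.57 Å (bond order 0.82), C1-C4 at 2.72 Å (0.05). At 98% of that stretch the path is not yet at its end: the energy there lies 19.4 kcal/mol above the minimum at the product end of the path. The calculation gives a reaction energy of 15.0 kcal/mol in electronic energy between the minima at the two ends of the path at B3LYP-D3(BJ)/def2-SVP in the gas phase.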